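Take nothing on trust, and begin with what the drawing itself allows: `C[C:6]#[N+:4][N-:8][C:9](c1ccccc1Cl)=[CH2:5]>>C[C:6]1=[N:4][N:8]=[C:9](c2ccccc2Cl)[CH2:5]1`. On the left, C6 carries a methyl group and is triply bonded to N4, which holds the formal positive charge. N8, the next atom along the chain, holds the formal negative charge and is bonded to C9. C9 carries a phenyl ring with chlorine on its ortho carbon, and C9 is doubly bonded to C5, a methylene end. So the chain runs C6, N4, N8, C9, C5, and its two ends are C6 and C5.

As drawn, from left to right, this step is a 1,5-electrocyclisation of an N-vinyl nitrile imine.

On the right, the methyl group still stands on C6 and the chlorophenyl ring still stands on C9, while C5 is now a ring member between C9 and C6. The drawn product holds a five-membered ring carrying those two groups. The formal charges on N4 and N8 are gone. Read off the two sides, C6-C5 forms. C9-C5 drops to a single bond, and N8-C9 rises to a double bond. C6-N4 goes from triple to double as drawn.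

The cost of all this, the place of the saddle point and the progress of C6-C5 remain open, and only the calculation can settle them. Here, unless something else is named, an energy here is an electronic energy at B3LYP-D3(BJ)/def2-SVP in the gas phase, and a barrier is counted from the minimum at the reactant end of the path. Likewise, bond orders are Wiberg bond orders in the IAO basis and charges are IAO charges.

Where does the transition state lie? The transition state lies at 27% of the stretch of the path in which the bonds change. And how high does it stand? The calculation has a 16.2 kcal/mol barrier in electronic energy above the minimum at the reactant end of the path at B3LYP-D3(BJ)/def2-SVP in the gas phase, beside a 13.4 kcal/mol barrier in electronic energy above the minimum at the reactant end of the path at ωB97M-V/def2-TZVP//B3LYP-D3(BJ)/def2-SVP in the gas phase. How far has the bond change come at that saddle point? Judged by how far the bond change has come at the transition state, 25% (under 40% early, over 60% late), the transition state is early; the per cent of the stretch says where it lies on the way, which is another measure. Along the path the bonds change in one stage.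

What does the new bond, C6-C5, look like around the saddle point? 26% into the stretch of the path in which the bonds change, the electronic energy at B3LYP-D3(BJ)/def2-SVP in the gas phase stands at 16.2 kcal/mol above the minimum at the reactant end of the path; C6-C5 is 2.45 Å long (bond order 0.30). At what point of the stretch has C6-C5 made half of its change? C6-C5 reaches half of its change at 47% of the stretch of the path in which the bonds change. And what of C6-C5 just past that mark? 49% into the stretch of the path in which the bonds change, the electronic energy at B3LYP-D3(BJ)/def2-SVP in the gas phase stands at 11.0 kcal/mol above the minimum at the reactant end of the path; C6-C5 is 2.20 Å long (bond order 0.58).

At 49% of that stretch the path is not yet at its end: the energy there lies 54.6 kcal/mol above the minimum at the product end of the path. The step as a whole shows a reaction energy in electronic energy between the minima at the two ends of the path at B3LYP-D3(BJ)/def2-SVP in the gas phase that comes to -43.6 kcal/mol. On the same geometries the more reliable ωB97M-V/def2-TZVP gives this step a reaction energy of -52.9 kcal/mol.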